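Bonds to make and break in `C1COC(/[N:3]=[CH:4]/[CH:6]=[N+:9]=[N-:1])O1>>C1COC([n:3]2[n:1][n:9][cH:6][cH:4]2)O1`: N3-N1 has to form, and no bond breaks outright. N3 is the imine nitrogen and N1 the terminal nitrogen of the diazo group. As drawn, from left to right, this step is a ring closure of an alpha-diazoimine to a 1,2,3-triazole.

Reading the reactant along its chain: N3 carries the ring carbon of the dioxolane, a double bond joins N3 to C4, a single bond joins C4 to C6, and C6 ends in the diazo unit, with the formal plus on N9 and the formal minus on N1. C4 and C6 each carry one hydrogen on both sides of the arrow. The dioxolane ring is drawn alike on both sides, and N3 keeps its bond to the dioxolane carbon.

The triazole of the product is a five-membered ring with three nitrogens and two carbons. Going round it by labels: N3, N1, N9, C6, C4, and back to N3. Closing N3-N1 joins the two ends of the chain into that ring. In a Kekulé drawing of the triazole, N3-C4 and C6-N9 each drop to a single bond and C4-C6 rises to a double bond. The formal charges of the diazo unit are gone in the product.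

Conventions for these notes: unless something else is named, an energy here is an electronic energy at B3LYP-D3(BJ)/def2-SVP in the gas phase, and a barrier is counted from the minimum at the reactant end of the path. Also, the bond orders are of Wiberg's kind, in the IAO basis and the charges are IAO charges. The path has a single stage.

Where on the path does the transition state lie? The transition state comes at 34% of the stretch of the path in which the bonds change. How high is that saddle? The calculation gives a barrier of 8.0 kcal/mol in electronic energy above the minimum at the reactant end of the path at B3LYP-D3(BJ)/def2-SVP in the gas phase. Beside it stands a barrier of 10.0 kcal/mol in electronic energy above the minimum at the reactant end of the path at ωB97M-V/def2-TZVP//B3LYP-D3(BJ)/def2-SVP in the gas phase. How far has the bond change come at the transition state? Judged by how far the bond change has come at the transition state, 22% (under 40% early, over 60% late), the transition state is early; the per cent of the stretch says where it lies on the way, which is another measure.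

The atoms to look at next are N3 and N1. At 51% of the stretch of the path in which the bonds change the electronic energy at B3LYP-D3(BJ)/def2-SVP in the gas phase is 7.2 kcal/mol above the minimum at the reactant end of the path, with N3-N1 at 2.04 Å (bond order 0.50). At what place in the stretch does N3-N1 pass the middle of its change? N3-N1 reaches half of its change at 63% of the stretch of the path in which the bonds change. Then comes N3-N1 once more. At 98% of the stretch of the path in which the bonds change the electronic energy at B3LYP-D3(BJ)/def2-SVP in the gas phase is 11.2 kcal/mol below the minimum at the reactant end of the path, with N3-N1 at 1.43 Å (bond order 1.16). At 98% of that stretch the path is not yet at its end: the energy there lies 8.0 kcal/mol above the minimum at the product end of the path. The calculation finds a reaction energy in electronic energy between the minima at the two ends of the path at B3LYP-D3(BJ)/def2-SVP in the gas phase that comes to -19.2 kcal/mol.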